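`C[S@@:8](=[O:3])[CH2:1][CH2:7]C=O>>C[S:8][OH:3].O=C[CH:7]=[CH2:1]`

`C[Si](C)(C)C[CH2:7][CH2:1][S@:8](C)=[O:3]>>C[S:8][OH:3].C[Si](C)(C)C[CH:7]=[CH2:1]`

Read from left to right, both reactions drawn here are of one class: each is a sulfoxide syn elimination.

The sulfur end stays the same in both reactions: S8 carries a methyl group and the oxygen O3, and its remaining bond goes to the methylene carbon C1. C1 is joined to C7, and C7 holds the hydrogen H7. In the formyl member and the (trimethylsilyl)methyl member alike, the sulfoxide oxygen takes that hydrogen: H7-O3 forms, H7-C7 breaks and C1-S8 breaks. C7-C1 rises to a double bond, and S8-O3 drops to a single bond. The one group that is changed sits directly on C7, a reacting atom: the carbon that gives up H7 and ends up in the new double bond. In the formyl member it is a formyl group, so the starting molecule is an aldehyde whose carbonyl carbon is bonded straight to C7. In the (trimethylsilyl)methyl member it is a methylene carbon bearing a silicon with three methyl groups. Both reactions release the same sulfur product, a sulfenic acid in which S8 keeps its methyl group and is bonded to O3, which now carries the former H7. The other product is an alkene with its double bond between C7 and C1: propenal from the formyl member, allyltrimethylsilane from the (trimethylsilyl)methyl member.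

For either member a barrier is the height above the reactant at its lowest located minimum; both levels use one set of geometries, optimised at B3LYP-D3(BJ)/def2-SVP; all barriers here are electronic energies in the gas phase; two barriers that lie 1.0 kcal/mol or less apart count as too close to call.

At M06-2X/def2-TZVP the calculation gives 20.4 kcal/mol for the formyl member and 33.9 kcal/mol for the (trimethylsilyl)methyl member; the gap is 13.5 kcal/mol, and the lower barrier is the formyl member's.

The barriers at ωB97M-V/def2-TZVP are 22.2 kcal/mol for the formyl member and 35.4 kcal/mol for the (trimethylsilyl)methyl member: the formyl member has the lower barrier, by 13.2 kcal/mol.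

The barriers move by +1.8 kcal/mol for the formyl member and by +1.5 kcal/mol for the (trimethylsilyl)methyl member between M06-2X/def2-TZVP and ωB97M-V/def2-TZVP; with its sign, as the (trimethylsilyl)methyl member's barrier less the formyl member's, the gap reads +13.5 kcal/mol and then +13.2 kcal/mol: a move of 0.3 kcal/mol.

Among 72 counted pairs that 66 reactions of the class form, a gap moves by 0.1 kcal/mol in the median where a barrier moves by 1.7 kcal/mol (sizes alone), and by 0.4 kcal/mol or less in eight pairs of ten; among the 55 pairs with a called gap at M06-2X/def2-TZVP the order is the same at ωB97M-V/def2-TZVP for 55, the other way round for none and too close to call for none; this pair is one of those counted.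

As for a further pair of this class, take the gap at M06-2X/def2-TZVP as the estimate of the gap at ωB97M-V/def2-TZVP, usually to within 0.4 kcal/mol; a single barrier is another matter: its median move, 1.7 kcal/mol, is at least twice the gap's, 0.1 kcal/mol; these numbers are on the change of level alone, not on how true either level is.

For this pair the gap's move is 0.3 kcal/mol: within the 0.4 kcal/mol that covers eight cases of ten; the pair's order holds: the formyl member has the lower barrier at M06-2X/def2-TZVP and at ωB97M-V/def2-TZVP.

How often such an estimate holds was counted on some computed cases of the class; for further cases it may hold less often.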